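`O=C[CH:7]1[CH2:8][CH2:9][CH2:6]1`

Which bonds among C7, C8, C9 and C6 have to be broken, and which have to become double, in `O=C[CH:7]1[CH2:8][CH2:9][CH2:6]1>>[CH2:9]=[CH2:8].O=C[CH:7]=[CH2:6]`?

The steps classed with this one are steps that start from one molecule, taken from two public data sets and computed anew; they share one pattern of bonds with it: two carbon-carbon bonds break and two carbon-carbon single bonds become double bonds. The sorting looks at the changing bonds and at which of them share an atom, at nothing beyond in the molecule; the members hold up to 10 non-hydrogen atoms.

What does the starting molecule hold? `O=C[CH:7]1[CH2:8][CH2:9][CH2:6]1` is a single ring of four carbon atoms, linked in the order C7, C8, C9, C6 and back to C7. C7 carries an aldehyde group and one hydrogen, while C8, C9 and C6 are methylene carbons with two hydrogens each.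

Which two bonds break? They are the ring bonds C7-C8 and C9-C6, which lie opposite each other in the ring.

What shape do the reacting atoms take at the saddle point? They form a ring of four atoms.

What comes out? Two molecules come out. One is ethene, `[CH2:9]=[CH2:8]`, in which C8-C9 rises to a double bond between two methylene ends. The other is propenal, `[CH2:6]=[CH:7]C=O`, in which C7-C6 rises to a double bond. There C6 is a methylene end, and C7 now bears the aldehyde group and one hydrogen.

The two barriers told here count from the minimum at the reactant end of the path; in this class one molecule passes through the saddle point; all at B3LYP-D3(BJ)/def2-SVP in the gas phase, the geometries and harmonic frequencies too. Vibrations keep half a quantum each even at absolute zero: the zero-point energy; its change on the way to the saddle point goes into the barrier. This step's barrier goes from 75.6 kcal/mol in electronic energy to 73.1 kcal/mol with zero-point energy: by -2.5 kcal/mol. Four in five of 63 counted steps of the class show a correction from -4.4 kcal/mol to -2.0 kcal/mol, median -3.1 kcal/mol; this step's correction lies inside that range. With 3.1 kcal/mol taken off, the electronic barrier met the barrier with zero-point energy within 1.3 kcal/mol in at least four of five counted steps; the same serves for a further step of the class. On this step the rule predicts 72.5 kcal/mol, the calculation finds 73.1 kcal/mol, 0.6 kcal/mol away, inside the margin.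

How often such an estimate holds was counted on some computed cases of the class; for further cases it may hold less often.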